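The forecaster thought at once of a hydrogen that should pass from one end of a five-carbon chain to the other. I follow that thought on the drawing.

I start from `C[C@H:2](Oc1ccccc1)/[CH:9]=[CH:8]\[CH:5]=[CH2:6]`. C2 carries H2, a methyl group and a phenoxy group. C2 is joined to C9. The chain then runs C9, C8, C5, C6. C6 is a terminal methylene end. I end at `C/[C:2](Oc1ccccc1)=[CH:9]/[CH:8]=[CH:5]\[CH3:6]`. There the former H2 sits on C6. H2-C2 breaks. H2-C6 forms. C2-C9 rises to a double bond. C9-C8 drops to a single bond. C8-C5 rises to a double bond. C5-C6 drops to a single bond. That is the whole bookkeeping. I commit to it.

Now the height of the climb, as the forecaster saw it. The forecaster reasoned that an unsubstituted shift of this kind would cost a good deal. It thought that the cost should come from folding the chain and from stretching the bond to the hydrogen. The forecaster argued that the methyl group and the phenoxy group on C2 would act as donors. It reasoned that they should steady a partial positive character at C2 as the hydrogen loosens. It thought that they would also steady the new double bond at C2, so that the step should run toward the more stable side. The forecaster judged that nothing would stand in the way at the unsubstituted C6. It expected the barrier to come out somewhat under that of the parent case. It expected a penalty from the ordered cyclic arrangement to be part of that figure.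

Next the geometry. The forecaster pictured the hydrogen between the two carbons, with both bonds stretched. It expected the bond to C2 to be the shorter of the two. It guessed that the transition state would be central.

Now I turn to the calculation. I look at the saddle point itself. The vibration that carries the molecule over it has a single imaginary frequency of 1576i cm-1. I take the new bond. The optimised structure has H2-C6 at 1.43 Å at the transition state. On that distance, the forecast of 1.46 Å for H2-C6 was 0.03 Å too long, which counts as a hit. I take the old bond next. It starts as H2-C2 at 1.10 Å at the reactant end of the path. At the top I find H2-C2 at 1.44 Å at the transition state. The forecast of 1.40 Å for H2-C2 was 0.04 Å too short, which counts as a hit.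

How far has each bond come? A word on terms: by bond order is meant the Wiberg bond order in the IAO basis, by charge the IAO charge, at B3LYP-D3(BJ)/def2-SVP. Then I read off that H2-C6 has covered 48% of the way to its product bond order at the transition state. For its partner, H2-C2 has covered 51% of the way to its product bond order. The carbon chain shows C2-C9 with a bond order of 1.30 and C9-C8 with a bond order of 1.48. Beyond these come C8-C5 with a bond order of 1.43 and C5-C6 with a bond order of 1.41. The whole set of changes has a synchronicity of 0.97 at the transition state. As for where the saddle point lies, the blind forecast that the transition state would be central holds: the transition state is central.

Energies remain. The convention: barriers are counted from the reactant at its lowest located minimum; unless something else is named they are given in free energy (low modes after Grimme, 1 M), in the gas phase, at M06-2X/def2-TZVP//B3LYP-D3(BJ)/def2-SVP. The two ends of the step are separated by a reaction energy in free energy (low modes after Grimme, 1 M) between the separate, relaxed molecules of the two sides at M06-2X/def2-TZVP//B3LYP-D3(BJ)/def2-SVP in the gas phase that comes to -6.1 kcal/mol. I check a continuum: going from the gas phase to the SMD (solvation model based on density) continuum model of toluene at B3LYP-D3(BJ)/def2-SVP, in electronic energy, moves the barrier, counted from the reactant at its lowest located minimum, by 0.4 kcal/mol, which counts as about the same. I try another functional and obtain a barrier in free energy (low modes after Grimme, 1 M) above the reactant at its lowest located minimum at PBE0-D3(BJ)/def2-TZVP//B3LYP-D3(BJ)/def2-SVP in the gas phase that comes to 33.7 kcal/mol. The reference calculation yields a barrier in free energy (low modes after Grimme, 1 M) above the reactant at its lowest located minimum at M06-2X/def2-TZVP//B3LYP-D3(BJ)/def2-SVP in the gas phase that comes to 38.6 kcal/mol. For the climb, the blind forecast of 32.0 kcal/mol for the barrier in free energy (low modes after Grimme, 1 M) above the reactant at its lowest located minimum at M06-2X/def2-TZVP//B3LYP-D3(BJ)/def2-SVP in the gas phase was 6.6 kcal/mol too low.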